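`c1coc([C:8](=[O:3])[SiH3:1])n1`

One group changes between the two structures, the one on C8: oxazol-2-yl in one member, 4-nitrophenyl in the other. The oxazol-2-yl member runs as `c1coc([C:8](=[O:3])[SiH3:1])n1>>c1coc([C:8][O:3][SiH3:1])n1`, the 4-nitrophenyl member as `O=[N+]([O-])c1ccc([C:8](=[O:3])[SiH3:1])cc1>>O=[N+]([O-])c1ccc([C:8][O:3][SiH3:1])cc1`. In both, Si1-C8 breaks, Si1-O3 forms and C8-O3 drops to a single bond. C8 loses a bond in this step, and the varied group is attached to that very atom. Two things have to be known before anything can be said of that group. How high does each barrier stand, and what do the bonds look like at each transition state?

The energies need a convention. Energies are given in electronic energy at ωB97M-V/def2-TZVP//B3LYP-D3(BJ)/def2-SVP in the gas phase, unless something else is named, and a barrier is counted from the reactant at its lowest located minimum. Then the barrier itself: going from the oxazol-2-yl member to the 4-nitrophenyl member lowers the barrier in electronic energy above the reactant at its lowest located minimum at ωB97M-V/def2-TZVP//B3LYP-D3(BJ)/def2-SVP in the gas phase by 4.1 kcal/mol, from 33.5 kcal/mol to 29.4 kcal/mol.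

A barrier names a height; it leaves open what the bonds are doing at the saddle point. Bond orders are Wiberg bond orders in the IAO basis, at B3LYP-D3(BJ)/def2-SVP. The group stands on C8. The bond to ask about next is Si1-C8, the one that leaves that atom. How far has it gone in each member? The share of its change in bond order that Si1-C8 has made at the transition state of the 4-nitrophenyl member, 50%, is larger than that at the transition state of the oxazol-2-yl member, 43%. What of Si1-O3, whose oxygen is bonded to C8? The share of its change in bond order that Si1-O3 has made at the transition state of the 4-nitrophenyl member, 62%, is larger than that at the transition state of the oxazol-2-yl member, 55%. The average of the two bonds is the next check: the mean share of their change in bond order that the two forming and breaking bonds have made at the transition state of the 4-nitrophenyl member, 56%, is larger than that at the transition state of the oxazol-2-yl member, 49%. Do the two bonds change evenly in both members? The synchronicity at the transition state of the oxazol-2-yl member, 0.88, and that at the transition state of the 4-nitrophenyl member, 0.89, are about the same. Where on the path does the saddle point stand? The transition state is central in both members.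

Where does the step end? The reaction energy in electronic energy between the separate, relaxed molecules of the two sides at ωB97M-V/def2-TZVP//B3LYP-D3(BJ)/def2-SVP in the gas phase for the oxazol-2-yl member, 28.7 kcal/mol, is higher than that for the 4-nitrophenyl member, 26.3 kcal/mol. One doubt remains: does the gap between the members hang on the method used for the energies? The barrier in electronic energy above the reactant at its lowest located minimum at B3LYP-D3(BJ)/def2-SVP in the gas phase for the oxazol-2-yl member, 39.4 kcal/mol, is higher than that for the 4-nitrophenyl member, 36.1 kcal/mol.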